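`C/[C:4](O)=[C:3](N)\[N:7]=[C:9](/N)O`

The bonds to be made and broken are read from the labels C3, C4, N7 and C9 in the drawn reaction, `C/[C:4](O)=[C:3](N)\[N:7]=[C:9](/N)O>>C[C:4]1(O)[C:9](N)(O)[N:7]=[C:3]1N`. What changes in this step is this: a carbon-carbon bond forms, a carbon-nitrogen single bond becomes a double bond, a carbon-carbon double bond becomes a single bond and a carbon-nitrogen double bond becomes a single bond; the class of this step holds steps that start from one molecule, taken from a public data set and computed anew, that share one pattern of such changes with it. Of a structure only the changing bonds, and which of them have an atom in common, decide on membership; 10 non-hydrogen atoms is the largest member's size.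

The reactant is one open-chain molecule of nine non-hydrogen atoms, and its backbone runs C4, C3, N7, C9. C3-C4 and C9-N7 are drawn as double bonds, with C3-N7 as the single bond between them. C4 bears a methyl group and a hydroxyl group. C3 bears an amino group. N7 has no substituent and is bonded to C3 and C9 alone. C9 bears an amino group and a hydroxyl group. The two ends of the backbone, C4 and C9, are the atoms that have to meet, and neither carries a hydrogen. The new bond is C9-C4. Nothing breaks outright: C3-C4 drops to a single bond, C3-N7 rises to a double bond, and C9-N7 drops to a single bond. The product is a four-membered ring of three carbons and one nitrogen. Its one double bond lies between C3 and N7, and C4 and C9 are now saturated ring carbons bonded to each other.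

Gas phase, electronic energies, barriers from the minimum at the reactant end of the path; the geometries come from B3LYP-D3(BJ)/def2-SVP. This step's barrier reads 36.8 kcal/mol at B3LYP/def2-SVP and 36.7 kcal/mol at B3LYP-D3(BJ)/def2-SVP, a move by -0.1 kcal/mol. Among the 289 steps of its class computed alike the median move is -0.3 kcal/mol; between -0.8 kcal/mol and +0.1 kcal/mol lie eight of ten: this step lies inside that span. The class's median move is small, -0.3 kcal/mol, so it is the allowance that counts; take the barrier at B3LYP/def2-SVP of a next step computed alike and add the median of its class; the barrier at B3LYP-D3(BJ)/def2-SVP should lie within 0.5 kcal/mol of that: it held in eight of ten or more of these steps. On this step itself the barrier at B3LYP/def2-SVP lies 0.1 kcal/mol from the one at B3LYP-D3(BJ)/def2-SVP; the median added brings it to 36.5 kcal/mol, 0.2 kcal/mol away: within the allowance; for this one step adding the median widens the miss. The 289 steps counted include this step.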